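Notes to self on one pair. Start from the drawings. The hydroxy member is `O=[C:8](O)[O:9]N[C:3](=O)[NH2:4]` and the hydrogen member is `O=[CH:8][O:9]N[C:3](=O)[NH2:4]`. In both, C8 is a carbonyl carbon bonded to O9, O9 is bonded to a nitrogen bearing one hydrogen, that nitrogen is bonded to the carbonyl carbon C3, and C3 carries the amino nitrogen N4. The one change sits directly on C8, an atom that takes part in two of the four changing bonds. What has to happen: C8-N4 forms, C3-O9 forms, C8-O9 breaks, C3-N4 breaks. The four reacting atoms make a ring of four atoms at the transition state. The products are the cyclic species `O=C1NO1` and a fragment that carries the acyl group on N4. The whole thing for the hydroxy member is `O=[C:8](O)[O:9]N[C:3](=O)[NH2:4]>>O=[C:8](O)[NH2:4].O=[C:3]1N[O:9]1`.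

The forecaster reasoned that everything hangs on how readily C8 accepts N4. With a hydrogen on it, C8 should be left bare and open to attack. The forecaster argued that a hydroxy group would feed its lone pair into the carbonyl and make C8 less willing. It thought that a better stabilised product might offset this only in part.

Convention for the energies: what follows is electronic energy at ωB97M-V/def2-TZVP on geometries from B3LYP-D3(BJ)/def2-SVP in the gas phase wherever nothing else is named, with each barrier counted from the minimum at the reactant end of the path. On the two barriers, the calculation gives that the barrier in electronic energy above the minimum at the reactant end of the path at ωB97M-V/def2-TZVP//B3LYP-D3(BJ)/def2-SVP in the gas phase of the hydroxy member and that of the hydrogen member lie 0.6 kcal/mol apart, which counts as about the same. On the ranking of the two members: the blind forecast that the hydrogen member would have the lower barrier does not hold: the barrier in electronic energy above the minimum at the reactant end of the path at ωB97M-V/def2-TZVP//B3LYP-D3(BJ)/def2-SVP in the gas phase for the hydrogen member, 68.8 kcal/mol, and that for the hydroxy member, 69.4 kcal/mol, are about the same.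

Now the transition states, starting at C8. For reference, bond orders are Wiberg bond orders in the IAO basis and charges are IAO charges, at B3LYP-D3(BJ)/def2-SVP. For the attack of N4, the calculation gives that N4-C8 at the transition state of the hydrogen member, 1.53 Å, and C8-N4 at the transition state of the hydroxy member, 1.51 Å, are about the same. For the leaving oxygen, C8-O9 at the transition state of the hydrogen member, 2.11 Å, is longer than that bond at the transition state of the hydroxy member, 2.06 Å. On the C8 atom itself, the charge on C8 at the transition state of the hydroxy member, 0.62 e, is more positive than that at the transition state of the hydrogen member, 0.35 e. On its partner oxygen, the charge on O9 at the transition state of the hydrogen member, -0.45 e, is more positive than that at the transition state of the hydroxy member, -0.48 e.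

Next the C3 side, which is one atom removed from the change. For the closure of the small ring, C3-O9 at the transition state of the hydrogen member, 1.70 Å, is shorter than that bond at the transition state of the hydroxy member, 1.77 Å. For the departing nitrogen, C3-N4 at the transition state of the hydrogen member, 1.60 Å, and that bond at the transition state of the hydroxy member, 1.59 Å, are about the same. The charges there: the charge on C3 at the transition state of the hydrogen member, 0.55 e, and that at the transition state of the hydroxy member, 0.55 e, are about the same, and the charge on N4 at the transition state of the hydrogen member, -0.30 e, and that at the transition state of the hydroxy member, -0.29 e, are about the same.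

Progress inside each member. In the hydroxy case, C8-N4 is further along than C3-O9 at the transition state of the hydroxy member, and at the transition state of the hydroxy member, C8-O9 is further along than C3-N4. In the hydrogen case, at the transition state of the hydrogen member, C3-O9 is less advanced than N4-C8, and at the transition state of the hydrogen member, C3-N4 is less advanced than C8-O9. Along the path, the transition state is central in both members.

Where the step ends: the reaction energy in electronic energy between the minima at the two ends of the path at ωB97M-V/def2-TZVP//B3LYP-D3(BJ)/def2-SVP in the gas phase for the hydrogen member, 36.9 kcal/mol, is higher than that for the hydroxy member, 33.6 kcal/mol.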